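`CC(C)(C)[C:9]#[N+:7][CH-:8][C:6](C)=[CH2:2]`

A tert-butyl group on C9, a methyl group on C6 and one hydrogen on C8: you can read all three off the drawing, `CC(C)(C)[C:9]#[N+:7][CH-:8][C:6](C)=[CH2:2]>>CC(C)(C)[C:9]1=[N:7][CH:8]=[C:6](C)[CH2:2]1`. The step drawn here, read from left to right, is a 1,5-electrocyclisation of a C-vinyl nitrile ylide. What is the molecule on the left, `[CH2:2]=[C:6](C)[CH-:8][N+:7]#[C:9]C(C)(C)C`? It is an open chain with a formal positive charge on N7 and a formal negative charge on C8. C9 is triply bonded to N7, N7 singly to C8, C8 singly to C6, and C6 doubly to C2, a methylene end that carries two hydrogens and no other group. And the molecule on the right, `C[C:6]1=[CH:8][N:7]=[C:9](C(C)(C)C)[CH2:2]1`? It is a neutral ring of five atoms, C9, N7, C8, C6 and C2. Which bond is new? C9-C2 forms, a single bond from the carbon with the tert-butyl group to the methylene end. Which bonds are gone? None is gone. C9-N7 drops to a double bond, C8-C6 rises to a double bond, and C6-C2 drops to a single bond. The formal charges on N7 and C8 are gone as well. The geometries come from B3LYP-D3(BJ)/def2-SVP and stay the same at both levels; all energies are electronic energies in the gas phase; each reaction energy is taken between the reactant and the product, each at its lowest located minimum. At B3LYP-D3(BJ)/def2-SVP this step's reaction energy is -40.1 kcal/mol; at ωB97M-V/def2-TZVP it is -48.7 kcal/mol, a shift of -8.6 kcal/mol. In this class, with 99 steps counted, the same change of level shifts the reaction energy by -8.9 kcal/mol in the median, by -9.8 kcal/mol to -7.5 kcal/mol in eight of ten; this step, one of those counted, lies inside that span. For a further step of this class, take 8.9 kcal/mol off the value at B3LYP-D3(BJ)/def2-SVP, and the result estimates its reaction energy at ωB97M-V/def2-TZVP; the margin is 1.4 kcal/mol, as far as that span reaches from the median; it is the shift's spread that the margin measures: how near either level comes to the true value is another matter. Worked on this step, -40.1 kcal/mol less 8.9 kcal/mol makes -49.0 kcal/mol, against -48.7 kcal/mol at ωB97M-V/def2-TZVP, a gap of 0.3 kcal/mol, inside the margin.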